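The bonds to be made and broken can be read off `N[C@@H:5](CCO)[C:4]#[N:6]>>N[C@@H:5](CCO)[N+:6]#[C-:4]`: C5-N6 forms and C5-C4 breaks. A carbon-nitrogen bond forms and a carbon-carbon bond breaks: this step and the other members of its class, steps that start from one molecule, taken from two public data sets and computed anew, share this pattern of bonds. For the class it counts which bonds change and which of them share an atom, nothing else in the molecule; no member has more than 10 non-hydrogen atoms.

What is the starting molecule? It is an open chain with a nitrile at one end and a primary alcohol at the other. C4 is the nitrile carbon, joined by a single bond to C5 and by a triple bond to N6, the terminal atom of the chain. Neither C4 nor N6 carries a formal charge.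

What sits at the reacting atoms? C5 is a stereocentre with four different substituents: C4, an amino group, a hydrogen atom, and a chain of two methylene groups that ends in the hydroxyl group. N6 has C4 as its sole neighbour.

What is new in the product? Reactant and product are isomers, and the product is an isocyanide. C5 now bears N6 in the place where it bore C4. N6 has a formal positive charge and stands between C5 and C4. C4, bound to N6 alone, is now the terminal atom and has a formal negative charge.

Electronic energies in the gas phase, barriers from the minimum at the reactant end of the path; both levels on geometries from B3LYP-D3(BJ)/def2-SVP. -1.5 kcal/mol: by so much this step's barrier moves from B3LYP/def2-SVP, 42.6 kcal/mol, to B3LYP-D3(BJ)/def2-SVP, 41.1 kcal/mol. For that change the class's median is -0.3 kcal/mol over 297 steps computed alike; eight of ten lie between -1.0 kcal/mol and +0.4 kcal/mol; this step lies under the lower end of that span. In the median the class hardly moves, by -0.3 kcal/mol: what matters is the allowance; for a next step of this class computed alike, add the class's median to its barrier at B3LYP/def2-SVP and allow 0.7 kcal/mol either way for the barrier at B3LYP-D3(BJ)/def2-SVP: it held in eight of ten or more of these steps. Taken as it is, this step's barrier at B3LYP/def2-SVP misses the one at B3LYP-D3(BJ)/def2-SVP by 1.5 kcal/mol; the class's median added gives a sum of 42.3 kcal/mol, 1.2 kcal/mol away: outside the allowance. This step belongs to the 297 steps counted.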